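The bonds to be made can be read from the drawing `Fc1cc(F)cc([C:8]([CH:1]=[C:6]=[O:10])=[O:5])c1.C[C:4]#[CH:3]>>C[c:4]1[c:6](=[O:10])[cH:1][c:8](-c2cc(F)cc(F)c2)[o:5][cH:3]1`: O5-C3 and C6-C4, each joining an atom of one molecule to an atom of the other. O5 is the ketone oxygen on C8, and C8 also carries the difluorophenyl ring. C6 is the central carbon of the ketene unit, bonded to O10 and C1. In the alkyne, C3 is the terminal carbon bearing hydrogen, and C4 carries the methyl group. The chain from O5 through C8 and C1 to C6 supplies four atoms, and C3 and C4 supply two. The drawn product holds a six-membered ring with one ring oxygen and a ketone group opposite it. In the drawn structures, O5-C8 drops to a single bond and C1-C6 drops to a single bond. C8-C1 rises to a double bond, and the triple bond C3-C4 becomes a double bond.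

The step drawn here, read from left to right, is a [4+2] cycloaddition of an alpha-oxoketene with an alkyne to a 4H-pyran-4-one.

How high is the saddle point on the way to this ring? Does that height change with the method when the structures stay the same? And how far below the start does the path end? An energy needs its terms stated: unless something else is named, an energy here is an electronic energy at ωB97M-V/def2-TZVP on geometries from B3LYP-D3(BJ)/def2-SVP in the gas phase, and a barrier is counted from the separated molecules. For the saddle point, the calculation finds a barrier of 24.3 kcal/mol in electronic energy above the separated molecules at ωB97M-V/def2-TZVP//B3LYP-D3(BJ)/def2-SVP in the gas phase.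

Now the same structures can be taken through other methods. Keeping the structures of the saddle point and of the minima on both sides as B3LYP-D3(BJ)/def2-SVP gave them, the barrier in electronic energy above the separated molecules in the gas phase is 16.1 kcal/mol at B3LYP-D3(BJ)/def2-SVP, 14.5 kcal/mol at B3LYP-D3(BJ)/6-31G(d), 24.2 kcal/mol at ωB97X-D/6-311+G(d,p) and 24.3 kcal/mol at ωB97M-V/def2-TZVP. Each of two further levels can be compared directly with the level that supplied the geometries. In electronic energy in the gas phase, the change from B3LYP-D3(BJ)/def2-SVP to B3LYP-D3(BJ)/6-31G(d)//B3LYP-D3(BJ)/def2-SVP lowers the barrier, counted from the separated molecules, by 1.6 kcal/mol. In the second comparison, in electronic energy in the gas phase, the change from B3LYP-D3(BJ)/def2-SVP to ωB97X-D/6-311+G(d,p)//B3LYP-D3(BJ)/def2-SVP raises the barrier, counted from the separated molecules, by 8.1 kcal/mol.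

There remains the end of the path. The step has a reaction energy of -52.6 kcal/mol in electronic energy between the minima at the two ends of the path at ωB97M-V/def2-TZVP//B3LYP-D3(BJ)/def2-SVP in the gas phase. The calculation also yields a reaction energy of -57.7 kcal/mol in electronic energy between the minima at the two ends of the path at B3LYP-D3(BJ)/def2-SVP in the gas phase.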